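A: The forecaster thought of a ring closure on seeing `C/[C:6]([CH:3]=[C:1](N)N)=[C:5](\C)N>>C[C:6]1=[CH:3][C:1](N)(N)[C:5]1(C)N`. It pictured an electrocyclic closure that would bond the chain ends C1 and C5.

B: What changes in the drawn bonds?

A: C1-C5 forms, C1-C3 and C5-C6 drop to single bonds, and C6-C3 rises to a double bond. The new ring holds C1, C3, C6 and C5.

B: And the groups on those atoms?

A: C1 bears two amino groups. C5 bears one amino group and a methyl group, C6 bears a methyl group, and C3 bears a hydrogen.

B: What did the forecaster make of the amino groups when it came to the height of the climb?

A: The forecaster reasoned that their lone pairs would conjugate with the open chain and steady it. It reasoned that C1 and C5 would lose that conjugation on turning saturated, and it expected the new ring to add to the cost. The forecaster judged that bringing two fully substituted carbons into bonding distance should cost extra energy. The forecaster concluded that the closure would run markedly uphill, and it expected a barrier well above that of the parent closure.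

B: And the look of the transition state?

A: The forecaster inferred that an uphill step should have a late transition state, closer to the ring than to the open chain. It expected C1 and C5 to be pyramidalised already. The forecaster judged that the new bond would be fairly far along and still long beside the final single bond.

B: What does the calculation show for the path?

A: The path runs in one stage, with a single imaginary frequency of 416i cm-1.

B: How high is the climb?

A: Unless something else is named, an energy here is an electronic energy at ωB97M-V/def2-TZVP on geometries from B3LYP-D3(BJ)/def2-SVP in the gas phase, and a barrier is counted from the minimum at the reactant end of the path. For the overall change, the calculation finds a reaction energy in electronic energy between the minima at the two ends of the path at ωB97M-V/def2-TZVP//B3LYP-D3(BJ)/def2-SVP in the gas phase that comes to 12.3 kcal/mol. The climb comes out as a barrier of 50.7 kcal/mol in electronic energy above the minimum at the reactant end of the path at ωB97M-V/def2-TZVP//B3LYP-D3(BJ)/def2-SVP in the gas phase. The blind forecast of 46.0 kcal/mol for the barrier in electronic energy above the minimum at the reactant end of the path at ωB97M-V/def2-TZVP//B3LYP-D3(BJ)/def2-SVP in the gas phase came out 4.7 kcal/mol too low.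

B: What charges do the closing carbons carry?

A: By bond order is meant the Wiberg bond order in the IAO basis, by charge the IAO charge, at B3LYP-D3(BJ)/def2-SVP. C1 carries a charge of 0.19 e on C1 at the reactant end of the path, then a charge of 0.21 e on C1 at the transition state. C5 carries a charge of 0.10 e on C5 at the reactant end of the path, then a charge of 0.07 e on C5 at the transition state.

B: Now the distance between those two carbons.

A: The calculation gives C1-C5 at 1.62 Å at the product end of the path and C1-C5 at 2.22 Å at the transition state. The forecast of 2.12 Å for C1-C5 came out 0.10 Å too short, which counts as a hit.

B: How far have the bonds come?

A: The new bond shows a bond order of 0.39 for C1-C5, and C1-C5 stands at 42% of its change in bond order. Along the chain stand a bond order of 1.22 for C1-C3, a bond order of 1.55 for C6-C3 and a bond order of 1.23 for C5-C6. The blind forecast that the transition state would be late does not hold: the transition state is central.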